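`c1cncc(-[n:6]2[n:1][cH:2][n:3][n:8]2)c1>>c1cncc([N-:6][N+:1]#[CH:2])c1.[N:3]#[N:8]`

`C[n:6]1[n:1][cH:2][n:3][n:8]1>>C[N-:6][N+:1]#[CH:2].[N:3]#[N:8]`

Taken from left to right as drawn, each of the two reactions is a loss of dinitrogen from a 2-substituted tetrazole to a nitrile imine.

The same five-membered ring stands on the left-hand side of both reactions: four nitrogen atoms and one carbon atom that carries a hydrogen. Read round the ring from the substituted nitrogen, the atoms run N6, N1, C2, N3, N8, and N8 is bonded back to N6. The right-hand side of both reactions holds two molecules: dinitrogen, made of N3 and N8, and an open chain of N6, N1 and C2. I read this by counting what has been cut. Two ring bonds are gone, C2-N3 and N6-N8. No pair of atoms is newly joined on the right-hand side. What that side has instead is two triple bonds, N8-N3 and C2-N1, and a pair of formal charges, minus on N6 and plus on N1. The one thing changed between the two reactions is the group on N6: a 3-pyridyl group, bonded through a ring carbon, in the 3-pyridyl member, and a methyl group in the methyl member. On both sides of each reaction that group sits directly on N6, one of the atoms whose bonds change.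

For both members the reaction energy is taken between the separate, relaxed molecules of the two sides, right-hand side less left-hand side; reaction energies are ranked with their signs, the more negative being the lower, and not ranked at 1.0 kcal/mol or less apart; reactants and products keep the structures optimised at B3LYP-D3(BJ)/def2-SVP, where their harmonic frequencies are computed as well; neither the level nor the medium changes: each number is a reaction energy at B3LYP-D3(BJ)/def2-SVP in the gas phase; the conditions behind a free energy are an ideal gas at 1 atm for each molecule, and 298.15 K; one molecule ends as two in both reactions: translation and rotation are gained at the cost of vibration, a gain of entropy that the free energy counts and the electronic energy does not.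

The 3-pyridyl member has a reaction energy of 20.4 kcal/mol in electronic energy, the methyl member one of 26.7 kcal/mol, so that the 3-pyridyl member lies 6.3 kcal/mol lower.

Taken in free energy, the reaction energy is 4.2 kcal/mol in the 3-pyridyl member's case and 10.3 kcal/mol in the methyl member's; the 3-pyridyl member's reaction energy is the lower of the two, by 6.1 kcal/mol.

On paper, the methyl member's reaction forwards and the 3-pyridyl member's backwards add up to an exchange, whose energy is the methyl member's reaction energy less the 3-pyridyl member's.

From electronic energy to free energy, -16.2 kcal/mol is the shift of the 3-pyridyl member's reaction energy and -16.4 kcal/mol that of the methyl member's; that takes the difference from +6.3 kcal/mol to +6.1 kcal/mol: a change of 0.2 kcal/mol.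

For this class the count runs over 46 pairs, which draw on 46 reactions: a reaction energy shifts by 16.2 kcal/mol in the median, a difference by 0.3 kcal/mol (sizes only); eight in ten differences change by 0.9 kcal/mol at most; for the 29 pairs that can be ranked in electronic energy, the ranking in free energy is the same in 23, reversed in none and too close to call in 6; the pairs counted for the class include this pair.

Given a further pair from this class, the difference in free energy can be put equal to the one in electronic energy, a rule that is off by 0.9 kcal/mol or less eight times out of ten; of the 29 ranked pairs the ranking survives in 23; for a single reaction energy the median shift is 16.2 kcal/mol: at least twice a difference's 0.3 kcal/mol; the 0.9 kcal/mol reflects how the differences scatter, not how accurate the harmonic treatment is.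

Carried over unchanged, this pair's difference would be off by 0.2 kcal/mol, within the 0.9 kcal/mol allowed; in electronic energy as in free energy, the lower reaction energy belongs to the 3-pyridyl member.

How often such an estimate holds was counted on some computed cases of the class; for further cases it may hold less often.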